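Question: in the step `CO[C:9](C)=[C:8]=O.C1COC([CH:3]=[O:5])O1>>CO[C@:9]1(C)[C:8](=O)[O:5][C@H:3]1C1OCCO1`, what share of the bond change is reached at the saddle point, and where does that place the step among others of its class?

Two bonds form, C9-C3 and C8-O5, and the two double bonds C9-C8 and C3-O5 each drop to a single bond. As drawn, from left to right, this step is a [2+2] cycloaddition of a ketene with a carbonyl compound to a beta-lactone.

The ketene is the partner with the cumulated chain running from C9 through C8 to the ketene oxygen. C8 is the central carbon of that chain, and its only neighbours are C9 and that oxygen. C9 is the substituted end of the chain and bears a methoxy group and a methyl group, so it carries no hydrogen. The other partner is an aldehyde. Its carbonyl carbon C3 carries O5, one hydrogen and the carbon of a cyclic acetal. That acetal carbon stands right next to C3 and is itself bonded to two ring oxygens. The acetal ring has five members: the acetal carbon, two oxygen atoms and two methylene carbons.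

The new bonds pair the atoms crosswise: the substituted ketene end C9 goes to the aldehyde carbon C3, and the central ketene carbon C8 goes to the aldehyde oxygen O5. The ring closed by them runs C9, C8, O5, C3 and back to C9. The drawn product holds a four-membered lactone ring. In that ring C8 is the carbonyl carbon of the lactone and keeps its double bond to the former ketene oxygen. C9 now has the methoxy oxygen, the methyl carbon, C8 and C3 as neighbours. C3 has O5, C9, the acetal carbon and its hydrogen. Both C9 and C3 are drawn as stereocentres, and the acetal group on C3 stands on the ring atom next to the one bearing the methoxy and methyl groups. The methoxy group, the methyl group and the acetal ring pass through the step unchanged as drawn.

Energies are electronic, at B3LYP-D3(BJ)/def2-SVP in the gas phase, counted from the complex of the two partners; how far a bond has come means the share made of its change in Wiberg bond order between the path's two ends. 17.1 kcal/mol is the barrier, -39.2 kcal/mol the reaction energy. At the saddle point C9-C3 measures 2.40 Å (bond order 0.22) and C8-O5 measures 1.98 Å (bond order 0.29). 25%: so far, on the mean, the two forming bonds have come at the saddle point; over 342 steps of the class, computed alike, the median is 34%, and the middle eight tenths run from 29% to 41%: this step lies under the lower end of that span. Halved at the median of their reaction energies, -30.7 kcal/mol, these steps show a median of 32% at the saddle points of the more downhill half and of 36% in the other half: 4 points apart, the more downhill half the less far along, but step by step the tie is weak (a correlation of +0.33 between reaction energy and progress; under +0.50): in this class the two halves do not part clearly; this step is of the more downhill half. Its class beside two others computed alike, in the order of their median reaction energies; each gives that median and the median of how far the bonds have come at the saddle points: an addition of a singlet carbene to an alkyne (a cyclopropene forms), 45 steps: -66.8 kcal/mol, 26%; this step's class, 342 steps: -30.7 kcal/mol, 34%; a retro-Diels-Alder loss of an alkyne from a 7-oxanorbornadiene to a furan, 90 steps: +11.2 kcal/mol, 60%. On a next step of this step's class allow for 7 points to either side of the class's median: eight of ten or more of its steps lie within that.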